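What has to happen in `O=[c:7]1[o:5][c:2](-c2ccc(-c3ccncc3)cc2)[n:9][s:3]1>>O=[C:7]=[O:5].c1cc(-c2ccc([C:2]#[N+:9][S-:3])cc2)ccn1`, and how high is the barrier for it?

Two bonds have to break: C2-O5 breaks and S3-C7 breaks. Nothing forms between atoms that were apart. Walk round the ring as drawn to see what that does. It has five members. C7 carries the carbonyl oxygen outside the ring and is joined to O5 and to S3. O5 is also joined to C2, C2 is joined to N9, and N9 is joined to S3. O5 stays on C7 and S3 stays on N9, so the two bonds that break share no atom.

Cut those two bonds and the ring comes apart into two fragments. One fragment holds C7, O5 and the carbonyl oxygen. That is carbon dioxide, with C7 double-bonded to both oxygens, so C7-O5 ends as a double bond. The other fragment is a chain of C2, N9 and S3, with the aryl group still on C2. In this chain C2-N9 is drawn as a triple bond, N9 bears a formal positive charge and S3 bears a formal negative charge, which makes the fragment a nitrile sulfide. The nitrogen-sulfur bond is drawn single on both sides of the arrow.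

The aryl group is a benzene ring that carries a pyridine ring at its para position, attached through the pyridine carbon opposite the ring nitrogen. The bonds of these two rings stay out of the list of changes, and the same substituent stands on C2 on both sides. All the bond changes therefore lie in the five-membered ring, and what remains to ask is how high the barrier of this one step stands.

Each number in a solvent rests on single points at the gas-phase geometries, in electronic energy at B3LYP-D3(BJ)/def2-SVP, and is set against the gas phase; the barrier is counted from the minimum at the reactant end of the path; up to 0.5 kcal/mol counts as about the same. For this ring opening the calculation finds a barrier of 34.0 kcal/mol in the gas phase. With the conductor-like model, acetonitrile lowers the barrier by 1.2 kcal/mol; toluene lowers it by 0.5 kcal/mol: the second counts as about the same as in the gas phase. With SMD, acetonitrile lowers the barrier by 1.6 kcal/mol; toluene lowers it by 0.9 kcal/mol. Which of the two continuum models is used, the conductor-like one or SMD, moves the barrier by no more than 0.5 kcal/mol for either solvent. By charge is meant the IAO charge. The labelled atoms are the ring atoms as drawn, C2, O5, C7, S3 and N9; at them C2-O5 and S3-C7 break, while C2-N9 and C7-O5 gain bond order. The labelled atoms bear 0.20 e less charge, whatever its sign, at the transition state than at the reactant end of the path. Take 100 steps computed alike whose labelled atoms bear over 0.10 e less charge, signs aside, at the transition state: acetonitrile in the conductor-like model lowers the barrier in 31 of them, leaves it about the same in 35 and raises it in 34; this step is among the 31 with the lower barrier; in SMD acetonitrile lowers this step's barrier. This step's gas-phase barrier is better taken from ωB97M-V/def2-TZVP, which on the same geometries gives 41.9 kcal/mol.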